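The question is which bonds change in `CC(=O)[N-:3][N+:4](C)=[CH2:6].C[Se][CH:5]=[CH2:8]>>C[Se][C@@H:5]1[N:3](C(C)=O)[N:4](C)[CH2:6][CH2:8]1`, and between which atoms. In `[CH2:6]=[N+:4](C)[N-:3]C(C)=O` an acetyl group sits on N3, which carries the formal negative charge; beside it stands N4, with a methyl group and the formal positive charge, joined by a double bond to C6, a methylene end. In `[CH2:8]=[CH:5][Se]C` a methylseleno group sits on C5, and C8 is the methylene end of the carbon-carbon double bond. As drawn, from left to right, this step is a 1,3-dipolar cycloaddition of an azomethine imine to an alkene. Two bonds form: C6-C8 forms between the two methylene ends, and N3-C5 forms between the acetyl-bearing nitrogen and the selenium-bearing carbon. C6-N4 drops to a single bond, and C8-C5 drops to a single bond. In `C[Se][C@H:5]1[CH2:8][CH2:6][N:4](C)[N:3]1C(C)=O` the atoms C5, N3, N4, C6 and C8 make up a five-membered ring, the formal charges on N3 and N4 are gone, and C5, bearing one hydrogen, is drawn as a stereocentre of one configuration. Barriers are told in electronic energy, at B3LYP-D3(BJ)/def2-SVP; a solvent model enters by single points alone, on the geometries optimised in the gas phase; the zero of every barrier is the separated molecules. This step's barrier stands at 7.1 kcal/mol in a conductor-like polarizable continuum model of acetonitrile and at 6.1 kcal/mol in the SMD (solvation model based on density) continuum model of acetonitrile; the shift with the change of model is -1.0 kcal/mol. Across the 247 steps counted in this class, the median shift of the barrier is -0.7 kcal/mol; eight of ten lie between -1.2 kcal/mol and -0.4 kcal/mol; this step is one of the counted; it lies within that span. As for a further step of this class, take 0.7 kcal/mol off the value in the conductor-like model of acetonitrile, and the result estimates that step's barrier in the SMD model of acetonitrile; the margin on that is 0.5 kcal/mol, the span's greatest distance from the median; the margin speaks of the shift alone and leaves open whether either model is right; at 0.5 kcal/mol the margin is over half of the median's 0.7 kcal/mol: the rule says which way the barrier shifts rather than how far. With this step's own numbers the rule reads 7.1 kcal/mol less 0.7 kcal/mol, or 6.4 kcal/mol; the barrier computed in the SMD model of acetonitrile is 6.1 kcal/mol; the gap, 0.3 kcal/mol, lies inside the margin; with nothing taken off the gap would be 1.0 kcal/mol. The path computed for this step runs through the exo saddle point.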